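Which bonds change in `c1ccc([C:8]#[N+:5][N-:6][C:3](C2OCCO2)=[CH2:7])cc1>>c1ccc([C:8]2=[N:5][N:6]=[C:3](C3OCCO3)[CH2:7]2)cc1`, and what barrier does the step carry? In the reactant, a phenyl ring sits on C8, which is triply bonded to N5. N5 bears a formal positive charge and is bonded to N6, which bears a formal negative charge. N6 is singly bonded to C3. C3 carries a dioxolane ring, attached through the ring carbon that lies between the two oxygens, and is doubly bonded to C7. C7 is a methylene end with two hydrogens and has no other substituent. The reacting atoms thus form an open chain running C8, N5, N6, C3, C7, with the phenyl ring at one end and the bare methylene at the other.

The step drawn here, read from left to right, is a 1,5-electrocyclisation of an N-vinyl nitrile imine.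

The two ends of the chain are joined: C8-C7 forms, linking the carbon that bears the phenyl ring to the methylene carbon. C8-N5 drops from a triple to a double bond. N6-C3 rises to a double bond. C3-C7 drops to a single bond. The formal charges on N5 and N6 are gone on the right of the arrow. The phenyl ring and the dioxolane ring stand as drawn on both sides.

The product holds a new five-membered ring. In it, C7 is a methylene group between C8 and C3, and these two carbons keep the phenyl ring and the dioxolane ring respectively.

The geometries come from B3LYP-D3(BJ)/def2-SVP; the barriers, electronic energies in the gas phase, count from the reactant at its lowest located minimum. 19.1 kcal/mol at B3LYP/def2-SVP, 18.5 kcal/mol at B3LYP-D3(BJ)/def2-SVP: this step's barrier moves by -0.6 kcal/mol between the two. The 52 steps of its class computed alike show -1.8 kcal/mol in the median for that change, eight of ten between -2.0 kcal/mol and -1.2 kcal/mol: this step lies over the upper end of that span. The barrier at B3LYP/def2-SVP with the class's median added came within 0.6 kcal/mol of the barrier at B3LYP-D3(BJ)/def2-SVP in eight of ten or more of these steps: allow for as much on a next step of the class. This step's own sum, 17.3 kcal/mol, misses its barrier at B3LYP-D3(BJ)/def2-SVP by 1.2 kcal/mol: more than the allowance; without the median added the miss is 0.6 kcal/mol; this step is itself among the 52 steps counted.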